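In `[H]/N=[C:8](\C)[CH:6](C)[CH2:9][NH2:5]>>C[CH:6]=[CH2:9].[H]/N=[C:8](\C)[NH2:5]` C8-N5 forms, C8-C6 breaks and N5-C9 breaks. Sorted by what happens to the bonds, this step stands with steps that start from one molecule, from two public data sets, recomputed alike, in which likewise a carbon-nitrogen bond forms, a carbon-carbon bond breaks, a carbon-nitrogen bond breaks and a carbon-carbon single bond becomes a double bond. Of a structure only the changing bonds, and which of them have an atom in common, decide on membership; 10 non-hydrogen atoms is the largest member's size. The reactant `[H]/N=[C:8](\C)[CH:6](C)[CH2:9][NH2:5]` is an open-chain amino imine, and its reacting atoms are bonded in the sequence C8, C6, C9, N5, with all three links drawn as single bonds. C8 is the imine carbon: it carries a double bond to a nitrogen that bears one hydrogen, and it also carries a methyl group. C6 is a branch point with one hydrogen and a methyl group. C9 is a methylene carbon, and N5 is the nitrogen of a primary amino group with two hydrogens. C8 and N5 stand at the two ends of the sequence, with no bond between them in the reactant. At the saddle point the reacting atoms form a ring of four atoms. The products are two separate molecules. In propene, `[CH2:9]=[CH:6]C`, C6-C9 rises to a double bond, with a methyl group and one hydrogen on C6 and two hydrogens on C9. In the amidine `[H]/N=[C:8](\C)[NH2:5]`, the new C8-N5 bond gives C8 the methyl group, the imine nitrogen and the amino nitrogen N5 as its three neighbours. Electronic energies in the gas phase, barriers from the minimum at the reactant end of the path; both levels on geometries from B3LYP-D3(BJ)/def2-SVP. At M06-2X/def2-TZVP this step's barrier is 76.9 kcal/mol, at ωB97M-V/def2-TZVP 77.3 kcal/mol: a move by +0.4 kcal/mol. Among the 419 steps of its class computed alike the median move is +0.1 kcal/mol; between -1.2 kcal/mol and +1.2 kcal/mol lie eight of ten: this step lies inside that span. A small median move, +0.1 kcal/mol: the allowance is what to mind; for a next step computed alike expect the barrier at ωB97M-V/def2-TZVP within 1.3 kcal/mol of its barrier at M06-2X/def2-TZVP plus the class's median: in the class itself that held for eight of ten or more of the steps. With nothing added this step's barrier at M06-2X/def2-TZVP lies 0.4 kcal/mol from the one at ωB97M-V/def2-TZVP; the class's median brings it to 77.0 kcal/mol, which is 0.3 kcal/mol off: within the allowance. This step is itself among the 419 steps counted.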